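Student: What happens at the atoms of this step, and what barrier belongs to it?

Tutor: Start with the groups at the reacting atoms in the drawing, `Fc1ccc([C:3](=[O:9])[SiH3:8])cc1>>Fc1ccc([C:3][O:9][SiH3:8])cc1`. C3 is a carbonyl carbon, double-bonded to O9, and its two other bonds go to Si8 and to a benzene ring. Si8 is the silicon of a silyl group and bears three hydrogens. The ring carries a fluorine on the carbon opposite the one bonded to C3. The step drawn here, read from left to right, is a 1,2-shift of silicon from carbon to oxygen in an acylsilane. Si8-O9 forms and Si8-C3 breaks, the silicon passing from C3 to O9 with its three hydrogens. C3-O9 drops to a single bond. O9 in the product, `Fc1ccc([C:3][O:9][SiH3:8])cc1`, links C3 and Si8 through two single bonds. C3 there is a carbene carbon as drawn, with two bonds, one to O9 and one to the ring, and no hydrogen. Neither side carries a formal charge.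

The level is B3LYP-D3(BJ)/def2-SVP throughout, and the kind of energy is electronic; each barrier stands above the reactant at its lowest located minimum; the structures are the gas-phase ones throughout, and a solvent model is laid on them in single-point calculations. This step has a barrier of 34.6 kcal/mol in the gas phase and one of 35.4 kcal/mol in a conductor-like polarizable continuum model of acetonitrile, a shift of +0.8 kcal/mol with the change of medium. Across the 105 steps counted in this class, the shift of the barrier has +1.0 kcal/mol as its median and +0.2 kcal/mol to +1.7 kcal/mol as the span of eight in ten; this step, itself counted, lies within that span. Should a further step of the class come up, its barrier in the gas phase plus 1.0 kcal/mol stands for the one in the conductor-like model of acetonitrile, in most cases within 0.8 kcal/mol (so far does the span reach from its median); no error of a continuum model is in that margin, only the spread of the shift; the margin of this class is larger than half of its median shift (0.8 kcal/mol against 1.0 kcal/mol): in eight of ten counted steps the barrier shifts the same way, by +0.2 kcal/mol at one end and +1.7 kcal/mol at the other. Taking this step as the case, 34.6 kcal/mol plus 1.0 kcal/mol is 35.6 kcal/mol; in the conductor-like model of acetonitrile the calculation finds 35.4 kcal/mol, and that leaves 0.2 kcal/mol, inside the margin; with nothing added the gap would be 0.8 kcal/mol.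

How often such an estimate holds was counted on some computed cases of the class; for further cases it may hold less often.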